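What happens to the atoms in this step, and how far does its barrier depend on the kind of calculation?

Let us take it from the structures, beginning with the drawing: `N#C[C:2]1=[CH:7][CH:6]=[CH:5]C1.N#C[C:9]#[CH:1]>>N#C[C@:2]12C[C@H:5]([CH:6]=[CH:7]1)[CH:1]=[C:9]2C#N`. The step drawn here, read from left to right, is a Diels-Alder reaction with an alkyne as the dienophile.

The diene is `N#C[C:2]1=[CH:7][CH:6]=[CH:5]C1`, a five-membered carbon ring. Its double bonds are C2-C7 and C6-C5, with the single bond C7-C6 between them, and its two end atoms are C2 and C5. C2 carries a cyano group and no hydrogen, while C5 carries one hydrogen. The ring's methylene group stands next to both of these end atoms, linking C2 to C5. C7 and C6 each carry one hydrogen.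

The alkyne is `[CH:1]#[C:9]C#N`, with the triple bond C9-C1. C9 carries a cyano group and C1 carries a hydrogen. Each molecule therefore brings one cyano group, and each of these groups sits directly on a reacting atom.

Two bonds form. C2-C9 joins the two carbons that carry cyano groups, and C5-C1 joins the two carbons that carry hydrogens. At the saddle point, C2, C7, C6, C5, C1 and C9 form a ring of six atoms. C2-C7 drops to a single bond, and so does C6-C5. C7-C6 rises to a double bond, and C9-C1 goes from a triple bond to a double bond.

The product, `N#C[C:9]1=[CH:1][C@H:5]2[CH:6]=[CH:7][C@:2]1(C#N)C2`, has a new six-membered ring, bridged between C2 and C5 by the methylene group. C2 now bears no double bond and keeps its cyano group, and C9 keeps its cyano group on the new double bond to C1.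

Geometries from B3LYP-D3(BJ)/def2-SVP; on them electronic energies in the gas phase, barriers from the separated molecules. This step's barrier reads 20.1 kcal/mol at M06-2X/def2-TZVP and 20.4 kcal/mol at ωB97M-V/def2-TZVP, a move by +0.3 kcal/mol. That move has a median of +0.1 kcal/mol in its class (78 steps computed alike) and runs from -0.5 kcal/mol to +0.7 kcal/mol in eight of ten: this step lies inside that span. The class's median move, +0.1 kcal/mol, is small: what counts on a next step of this class computed alike is the allowance: the barrier at M06-2X/def2-TZVP with the median added came within 0.6 kcal/mol of the barrier at ωB97M-V/def2-TZVP in eight of ten or more of these steps. On this step itself 20.1 kcal/mol with the median added gives 20.2 kcal/mol, 0.2 kcal/mol from the 20.4 kcal/mol at ωB97M-V/def2-TZVP: within that allowance; without the median added the miss is 0.3 kcal/mol; this step is itself among the 78 steps counted.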